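What sits on and next to the reacting atoms can be read off the reaction as drawn: `CC(C)[C:2]([C:9](C)=[O:8])=[C:3]=[O:10].C[CH:7]=[O:6]>>CC(C)[C:2]1=[C:9](C)[O:8][C@H:7](C)[O:6][C:3]1=[O:10]`. As drawn, from left to right, this step is a [4+2] cycloaddition of an alpha-oxoketene with a carbonyl compound to a 1,3-dioxin-4-one.

The alpha-oxoketene `CC(C)[C:2]([C:9](C)=[O:8])=[C:3]=[O:10]` is built around C2. This carbon bears an isopropyl group and has two carbon neighbours, C9 and C3. C9 bears a methyl group and is double-bonded to O8, which makes it the carbonyl carbon of an acetyl group. C3 is the ketene carbon: it is double-bonded to C2 on one side and to O10 on the other, and it carries no further substituent. The atoms O8, C9, C2 and C3 form the four-atom chain of the cycloaddition, with an oxygen at one end and the ketene carbon at the other. The carbonyl compound `C[CH:7]=[O:6]` is acetaldehyde, and it supplies the two-atom unit: C7 bears a hydrogen and a methyl group and is double-bonded to O6.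

Two bonds form, and each joins one molecule to the other: O8-C7 links the acetyl oxygen to the aldehyde carbon, and C3-O6 links the ketene carbon to the aldehyde oxygen. No bond breaks. In the same step, O8-C9, C2-C3 and C7-O6 each drop to a single bond, and C9-C2 rises to a double bond.

The product `CC(C)[C:2]1=[C:9](C)[O:8][C@H:7](C)[O:6][C:3]1=[O:10]` holds a new six-membered ring of four carbons and two oxygens. C7, a stereocentre as drawn, now bears the two oxygens O6 and O8 beside its hydrogen and methyl group. C3 now bears O6 next to its carbonyl oxygen O10.

Gas phase, electronic energies, barriers from the separated molecules; the geometries come from B3LYP-D3(BJ)/def2-SVP. +4.1 kcal/mol: by so much this step's barrier moves from B3LYP-D3(BJ)/def2-SVP, 3.0 kcal/mol, to B3LYP-D3(BJ)/def2-TZVP, 7.1 kcal/mol. Its class, 56 steps computed alike, has a median of +4.4 kcal/mol for that change, with eight of ten from +3.5 kcal/mol to +5.3 kcal/mol: this step lies inside that span. What to allow for on a next step of this class computed alike: 0.9 kcal/mol around the barrier at B3LYP-D3(BJ)/def2-SVP with the class's median added, as in eight of ten or more of these steps. For this step the sum is 7.4 kcal/mol and the barrier at B3LYP-D3(BJ)/def2-TZVP 7.1 kcal/mol: 0.3 kcal/mol apart, within the allowance; taken as it is, the barrier at B3LYP-D3(BJ)/def2-SVP misses that at B3LYP-D3(BJ)/def2-TZVP by 4.1 kcal/mol; this step is one of the 56 steps counted.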